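Note to self, straight from the drawing of `C[Si](C)(C)[C:9]1=[C:4](C)[CH2:6][N:1]=[N:8][CH2:5]1>>C[Si](C)(C)[C:9]([C:4](C)=[CH2:6])=[CH2:5].[N:8]#[N:1]`: a trimethylsilyl group sits on C9 and a methyl group sits on C4, and these two substituted carbons share the one carbon-carbon double bond of the ring. As drawn, from left to right, this step is a retro-Diels-Alder loss of dinitrogen from a 3,6-dihydropyridazine to a diene.

The reactant `C[C:4]1=[C:9]([Si](C)(C)C)[CH2:5][N:8]=[N:1][CH2:6]1` is a six-membered ring of four carbons and two nitrogens. Going round it: C9, C4, the methylene carbon C6, N1, N8, the methylene carbon C5, and back to C9. N1 and N8 are doubly bonded to each other, and each nitrogen has one carbon neighbour: C6 on N1, C5 on N8. So the azo unit is flanked by the two methylene carbons, and these bear only hydrogens beyond their ring bonds. C5 is the ring neighbour of the silyl-bearing C9, and C6 is the ring neighbour of the methyl-bearing C4. Neither C4 nor C9 carries a hydrogen. The two ends of the ring differ only in that pair of groups, silyl on one side and methyl on the other.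

Now the bond changes. Two bonds break: C5-N8 and C6-N1, both carbon-nitrogen single bonds. Each nitrogen is left with no carbon partner, so N1 and N8 depart as one molecule. The other four bonds on the list change order only. N1-N8 rises to a triple bond. C5-C9 rises to a double bond, and C4-C6 rises to a double bond. C9-C4 drops to a single bond. The bond from C9 to silicon and the bond from C4 to its methyl carbon are untouched.

New in the products: dinitrogen `N#N`, and the open-chain diene `[CH2:6]=[C:4](C)[C:9](=[CH2:5])[Si](C)(C)C`, in which C5 and C6 are terminal methylene carbons, each doubly bonded to the carbon that bears the silyl or the methyl group.

Both barriers count from the reactant at its lowest located minimum, at B3LYP-D3(BJ)/def2-SVP, with geometries and harmonic frequencies of that level, as an ideal gas at 298.15 K and 1 atm; in this class one molecule passes through the saddle point. Added here are the changes in zero-point energy and thermal enthalpy and the entropy term, which is minus the temperature times the change in entropy. 12.1 kcal/mol in electronic energy, 9.6 kcal/mol in free energy: a correction of -2.5 kcal/mol. One molecule keeps its translation and nearly all its rotation: the entropy term alone comes to -0.8 kcal/mol. 337 reactions of the class are counted: their median correction is -1.9 kcal/mol, and four of five run from -2.3 kcal/mol to -1.3 kcal/mol; here it lies under that range. Taking 1.9 kcal/mol off the electronic barrier of each of these reactions gave the one in free energy to within 0.6 kcal/mol in at least four cases in five: the margin to keep. Here: 10.2 kcal/mol with the median correction, 9.6 kcal/mol by the calculation: 0.6 kcal/mol apart, inside the margin; the margin is the longer of that range's two sides from the median, so a reaction beyond the end nearer the median can still lie inside it.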